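A: `C[C:1]1(O)C[O:8][CH2:4]1>>C[C@@H:1](O)C[O+:8]=[CH-:4]` is the first reaction, and `C[C:3](=O)[C:5](=[O:11])/[C:14](C)=[CH:13]\[NH2:7]>>C[C:3](=O)[CH:13]([C:14](C)=[C:5]=[O:11])[NH2:7]` is the second reaction.

B: Between the oxetane that loses a ring bond and passes a hydrogen to its neighbouring carbon, and the acetyl group that shifts along an amino-substituted chain to leave a ketene, how far apart do the two barriers lie in electronic energy and in free energy?

A: Begin on the left of the first arrow. The reactant `C[C:1]1(O)C[O:8][CH2:4]1` is a four-membered ring made of C1, an unlabelled methylene carbon, O8 and C4. C1 bears a methyl group and a hydroxyl group, and its other two bonds run into the ring, one of them to C4. C4 is a second methylene carbon, bonded to O8, and H4 is one of its two hydrogens. Nothing in the reactant carries a formal charge.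

B: Stay on C4, with H4 on it and C1 beside it in the ring.

A: C4-H4 breaks. C1-H4 forms, and H4 has moved from one ring carbon to its neighbour. C1-C4 breaks in the same step, and the ring is open. C4-O8 rises to a double bond. That makes two bonds that break, one that forms and one that changes its order.

B: Read me the chain that comes out, starting from C1.

A: The product `[CH-:4]=[O+:8]C[C@@H:1](C)O` is open. C1 now bears the methyl group, the hydroxyl group, the former H4 and the methylene carbon. That methylene carbon is bonded to O8, O8 is double-bonded to C4, and C4 keeps its one remaining hydrogen at the end of the chain. With four different groups on it, C1 is a stereocentre, and the drawing gives it one configuration.

B: O8 and C4 carry formal charges in that drawing.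

A: A plus on O8 and a minus on C4, neither of them there on the left. The hydroxyl group and the methyl group on C1 keep their bonds from one side of the arrow to the other, and O8 keeps its bond to the unlabelled methylene carbon.

B: On to the acetyl group at C3 in the second reaction.

A: Its reactant `C[C:3](=O)[C:5](=[O:11])/[C:14](C)=[CH:13]\[NH2:7]` has no ring. Along the chain stand a methyl group on the carbonyl carbon C3, then the carbonyl carbon C5 with its oxygen O11, then C14 with a methyl group of its own. C14 is double-bonded to C13, and C13 bears the amino group at N7 and one hydrogen. The two carbonyl groups stand side by side, joined through C5-C3.

B: Take C5-C3 and say where C3 goes.

A: C5-C3 breaks. C3-C13 forms, and the acetyl group has moved from C5 to C13, with C14 between its old place and its new one. C5-C14 rises to a double bond. C14-C13 drops to a single bond. One bond forms and one breaks here, and the carbon-carbon double bond has changed its place in the chain.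

B: O11 is still on C5 in the product.

A: It is, and the end of the chain in `C[C:3](=O)[CH:13]([NH2:7])[C:14](C)=[C:5]=[O:11]` is a ketene: C14 double-bonded to C5, C5 double-bonded to O11, with the methyl group still on C14. C13 now bears the acetyl group, the amino group, C14 and its hydrogen. Those four groups differ, and the drawing leaves the configuration at C13 open. Neither side of this arrow carries a formal charge.

B: N7 keeps both of its hydrogens, and the hydrogen on C13 stays there.

A: Every hydrogen of the second reaction stands on the atom that held it at the start. The two arrows are alike in that each turns one molecule into an isomer, and in that each breaks one carbon-carbon bond. They part on much else: the first reaction opens a ring, the second reaction has no ring to open; the first reaction ends with formal charges, the second reaction ends with none; a single hydrogen travels in the one and an acetyl group in the other.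

B: Keep the moving hydrogen and the moving acetyl group in view.

A: With the oxetane and the acetyl compound side by side, one or more of the bonds that form or break in the first reaction end at a hydrogen atom, in the second reaction none does; both start from one molecule and end as one; the two are paired because their electronic barriers lie within 5.0 kcal/mol, their heavy atoms within three, they share no molecule and are not of one class. All barriers here stand at ωB97M-V/def2-TZVP on geometries from B3LYP-D3(BJ)/def2-SVP in the gas phase; each barrier is counted from the minimum at the reactant end of the path. Temperature 298.15 K; zero-point and thermal terms from a frequency calculation at B3LYP-D3(BJ)/def2-SVP. The first reaction's barrier in kcal/mol: electronic energy 82.0; with zero-point energy 78.2; enthalpy 78.1; free energy (harmonic, 1 atm) 78.3; free energy (low modes after Grimme, 1 M) 78.2. For the second reaction, in kcal/mol: 81.8 in electronic energy, 79.1 with zero-point energy, 79.3 as an enthalpy, 79.5 as a free energy (harmonic, 1 atm), 79.1 as a free energy (low modes after Grimme, 1 M).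

B: The methyl group on C14 and the carbonyl oxygen of the acetyl group sit in the product as they sat in the reactant.

A: A move of the standard state from 1 atm to 1 M changes neither free-energy barrier: one species goes in and one saddle point comes out in each reaction. What is left of the last step once the standard state is set aside, -0.1 in the first reaction and -0.4 kcal/mol in the second, is the low modes' treatment after Grimme. In electronic energy and in free energy (low modes after Grimme, 1 M) alike the two barriers lie within 1.0 kcal/mol of each other. Zero-point energy gives -1.1, the step to enthalpy -0.3, the step to free energy 0.0 and the last step +0.3 kcal/mol to the first reaction's barrier less the second's: in sum -1.1 kcal/mol, from +0.2 kcal/mol in electronic energy to -0.9 kcal/mol in free energy (low modes after Grimme, 1 M); a plus raises the first reaction's barrier against the second's. No other step moves the gap as far as zero-point energy does; that step leads in 74 of every 100 pairs of this kind (a hydrogen at the changing bonds in one reaction alone; both from one molecule to one) drawn as this one is, computed alike, in which one step leads at all. Adding zero-point energy moves the first reaction's barrier by -3.8 and the second reaction's by -2.7 kcal/mol: the first reaction's step is the lower by 1.1 kcal/mol.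

B: C4-H4 sits on the ring methylene C4, between O8 and C1 in the oxetane.

A: Above 2,500 cm-1 the first reaction has eight modes in the reactant and seven at the saddle point, the second nine and nine; in both the first count equals the number of bonds to hydrogen atoms; the first reaction has one such mode fewer at its saddle point and one bond to hydrogen that breaks, C4-H4; the second reaction has none fewer and none that breaks. Across the oxetane and the acetyl compound, the stretches of bonds to hydrogen stand on one side and everything else on the other: the first reaction's zero-point step has -4.9 from the modes above 2,500 cm-1 and +1.1 kcal/mol from all other modes together, the second's +0.1 and -2.8 kcal/mol: the part of the modes above 2,500 cm-1 is the lower in the first reaction, by 5.0 kcal/mol.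

B: The oxetane passes a hydrogen along and the acetyl compound an acetyl group: in this pair, as in 79 of 100 of its kind, the lower zero-point step is that of the reaction with a hydrogen among the atoms whose bonds form or break; here every pair of the kind is counted, whichever step leads, and only the two zero-point steps are compared.

A: The modes above 2,500 cm-1 are the stretches of the bonds to hydrogen; in the first reaction the hydrogen whose bond breaks has no such stretch at the saddle point, and that stretch's zero-point energy comes off the barrier; the modes above 2,500 cm-1 put 5.0 kcal/mol between the two zero-point steps, and all other modes together take back 3.9 kcal/mol of it.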